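`O=[C:3]1[CH2:2][CH:6]=[CH:9][C@H:4](c2ccco2)[O:8]1`

Let us start with what sits around the reacting atoms. The ring on the board has six members, and one of them is an oxygen. C4 carries the furan ring and is bonded to the ring oxygen O8. O8 is bonded to the carbonyl carbon C3, and C3 is bonded to the methylene carbon C2. Between C2 and C4 stands the double bond C6-C9.

We write the step out: `O=[C:3]1[CH2:2][CH:6]=[CH:9][C@H:4](c2ccco2)[O:8]1>>O=[C:3]=[O:8].c1coc(/[CH:4]=[CH:9]/[CH:6]=[CH2:2])c1`. As drawn, from left to right, this step is a retro-hetero-Diels-Alder loss of carbon dioxide from a 3,6-dihydro-2-pyranone to a diene.

Two bonds break, C2-C3 and C4-O8. C6-C9 drops to a single bond. C2-C6 and C9-C4 each rise to a double bond, and O8-C3 gains double-bond character.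

How high should this climb be? The forecaster reasoned that both breaking bonds must stretch at once before the new bonds repay anything. It reasoned that the furan should ease the climb by conjugating with the new C4-C9 double bond. The forecaster expected the step to release energy clearly, since one molecule would become two and carbon dioxide would be an especially stable product. The diene should also gain from conjugation with the furan.

Before any energy goes on the board, barriers are counted from the reactant at its lowest located minimum; unless something else is named they are given in electronic energy, in the gas phase, at ωB97M-V/def2-TZVP//B3LYP-D3(BJ)/def2-SVP. The calculation arrives at a barrier in electronic energy above the reactant at its lowest located minimum at ωB97M-V/def2-TZVP//B3LYP-D3(BJ)/def2-SVP in the gas phase that comes to 35.4 kcal/mol. The blind forecast of 36.0 kcal/mol for the barrier in electronic energy above the reactant at its lowest located minimum at ωB97M-V/def2-TZVP//B3LYP-D3(BJ)/def2-SVP in the gas phase was 0.6 kcal/mol too high, which counts as a hit.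

Now we walk through the kinds of energy. Our next entry is a barrier in electronic energy with zero-point energy above the reactant at its lowest located minimum at ωB97M-V/def2-TZVP//B3LYP-D3(BJ)/def2-SVP in the gas phase that comes to 33.3 kcal/mol. Going from electronic energy to electronic energy with zero-point energy at B3LYP-D3(BJ)/def2-SVP in the gas phase lowers the barrier, counted from the reactant at its lowest located minimum, by 2.1 kcal/mol.

The enthalpy of activation is the heat content of the transition state minus that of the reactant, with vibrational energy included on both sides. For this step we have a barrier in enthalpy above the reactant at its lowest located minimum at ωB97M-V/def2-TZVP//B3LYP-D3(BJ)/def2-SVP in the gas phase that comes to 33.4 kcal/mol.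

Turning to free energy, we reach a barrier in free energy (harmonic, 1 atm) above the reactant at its lowest located minimum at ωB97M-V/def2-TZVP//B3LYP-D3(BJ)/def2-SVP in the gas phase that comes to 33.4 kcal/mol. Going from electronic energy to free energy (harmonic, 1 atm) at B3LYP-D3(BJ)/def2-SVP in the gas phase lowers the barrier, counted from the reactant at its lowest located minimum, by 2.0 kcal/mol. The treatment of the low modes brings us a barrier in free energy (low modes after Grimme, 1 atm) above the reactant at its lowest located minimum at ωB97M-V/def2-TZVP//B3LYP-D3(BJ)/def2-SVP in the gas phase that comes to 33.1 kcal/mol. Changing the standard state brings a barrier in free energy (harmonic, 1 M) above the reactant at its lowest located minimum at ωB97M-V/def2-TZVP//B3LYP-D3(BJ)/def2-SVP in the gas phase that comes to 33.4 kcal/mol and a barrier in free energy (low modes after Grimme, 1 M) above the reactant at its lowest located minimum at ωB97M-V/def2-TZVP//B3LYP-D3(BJ)/def2-SVP in the gas phase that comes to 33.1 kcal/mol.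

From where do we count? The end of the path offers a starting point of its own, and from it we have a barrier in electronic energy above the minimum at the reactant end of the path at ωB97M-V/def2-TZVP//B3LYP-D3(BJ)/def2-SVP in the gas phase that comes to 35.4 kcal/mol.

Now, where does the step lead? We note a -7.5 kcal/mol reaction energy in electronic energy between the minima at the two ends of the path at B3LYP-D3(BJ)/def2-SVP in the gas phase. We find a -3.7 kcal/mol reaction energy in electronic energy between the minima at the two ends of the path at ωB97M-V/def2-TZVP//B3LYP-D3(BJ)/def2-SVP in the gas phase. We also record a -3.2 kcal/mol reaction energy in electronic energy between the separate, relaxed molecules of the two sides at ωB97M-V/def2-TZVP//B3LYP-D3(BJ)/def2-SVP in the gas phase. As for the overall energy change, the blind forecast of -16.0 kcal/mol for the reaction energy in electronic energy between the separate, relaxed molecules of the two sides at ωB97M-V/def2-TZVP//B3LYP-D3(BJ)/def2-SVP in the gas phase was 12.8 kcal/mol too low.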